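`C=C/[CH:1]=[N+:7](/C)[O-:9].N#CC[C:5]#[CH:4]`

Study notes on this step, starting with the structures. C1 carries a vinyl group and is double-bonded to N7. N7 bears a methyl group and O9, with the formal positive charge on N7 and the formal negative charge on O9. In the other molecule, C4 is the terminal alkyne carbon with its hydrogen, and C5 is the inner alkyne carbon, bearing the cyanomethyl group. The cyano group sits one carbon away from the triple bond.

The step as drawn: `C=C/[CH:1]=[N+:7](/C)[O-:9].N#CC[C:5]#[CH:4]>>C=C[C@H:1]1[N:7](C)[O:9][C:5](CC#N)=[CH:4]1`

The step drawn here, read from left to right, is a 1,3-dipolar cycloaddition of a nitrone to an alkyne.

Two bonds form, C1-C4 and O9-C5. C1-N7 drops to a single bond, and C4-C5 is triple on the left and double on the right. The product ring holds five atoms: C1, C4, C5, O9 and N7.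

What would a forecaster make of this from the drawing alone? The vinyl group on C1 should extend conjugation and steady the dipole, which should push the barrier up slightly. The pull of the cyanomethyl group on the alkyne was expected to be mild. The forecaster reasoned that bending the linear triple bond would add to the barrier. On the overall energy, the forecaster reasoned that trading pi bonds for two new sigma bonds would take the step well downhill. It expected the lost vinyl conjugation and the weak nitrogen-oxygen linkage to take some of that back.

So how high is the climb? Unless something else is named, barriers are counted from the separated molecules and given in electronic energy, in the gas phase, at ωB97M-V/def2-TZVP//B3LYP-D3(BJ)/def2-SVP. The calculation arrives at a barrier that comes to 11.3 kcal/mol in electronic energy above the separated molecules at ωB97M-V/def2-TZVP//B3LYP-D3(BJ)/def2-SVP in the gas phase. The blind forecast of 21.0 kcal/mol for the barrier in electronic energy above the separated molecules at ωB97M-V/def2-TZVP//B3LYP-D3(BJ)/def2-SVP in the gas phase was 9.7 kcal/mol too high.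

Now the same saddle point in other kinds of energy. With zero-point energy included, the step shows a barrier that comes to 12.3 kcal/mol in electronic energy with zero-point energy above the separated molecules at ωB97M-V/def2-TZVP//B3LYP-D3(BJ)/def2-SVP in the gas phase. Enthalpy comes next, with a barrier that comes to 11.8 kcal/mol in enthalpy above the separated molecules at ωB97M-V/def2-TZVP//B3LYP-D3(BJ)/def2-SVP in the gas phase. At B3LYP-D3(BJ)/def2-SVP in the gas phase, enthalpy in place of electronic energy moves the barrier, counted from the separated molecules, by 0.5 kcal/mol: the two values count as about the same.

The free energy of activation is the difference in Gibbs free energy between the saddle point and the starting molecules, the quantity that enters a rate constant. The harmonic treatment yields a barrier that comes to 24.9 kcal/mol in free energy (harmonic, 1 atm) above the separated molecules at ωB97M-V/def2-TZVP//B3LYP-D3(BJ)/def2-SVP in the gas phase. At B3LYP-D3(BJ)/def2-SVP in the gas phase, free energy (harmonic, 1 atm) in place of electronic energy raises the barrier, counted from the separated molecules, by 13.6 kcal/mol. With the low modes treated after Grimme, the saddle point shows a barrier that comes to 25.6 kcal/mol in free energy (low modes after Grimme, 1 atm) above the separated molecules at ωB97M-V/def2-TZVP//B3LYP-D3(BJ)/def2-SVP in the gas phase. Changing the standard state turns the harmonic figure into a barrier that comes to 23.0 kcal/mol in free energy (harmonic, 1 M) above the separated molecules at ωB97M-V/def2-TZVP//B3LYP-D3(BJ)/def2-SVP in the gas phase. The same change on the Grimme treatment leaves a barrier that comes to 23.7 kcal/mol in free energy (low modes after Grimme, 1 M) above the separated molecules at ωB97M-V/def2-TZVP//B3LYP-D3(BJ)/def2-SVP in the gas phase.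

Where does the step lead? The path closes on a -39.8 kcal/mol reaction energy in electronic energy between the minima at the two ends of the path at ωB97M-V/def2-TZVP//B3LYP-D3(BJ)/def2-SVP in the gas phase. The geometry method has a -33.7 kcal/mol reaction energy in electronic energy between the minima at the two ends of the path at B3LYP-D3(BJ)/def2-SVP in the gas phase. The separated sides come to a -49.4 kcal/mol reaction energy in electronic energy between the separate, relaxed molecules of the two sides at ωB97M-V/def2-TZVP//B3LYP-D3(BJ)/def2-SVP in the gas phase. The blind forecast of -33.0 kcal/mol for the reaction energy in electronic energy between the separate, relaxed molecules of the two sides at ωB97M-V/def2-TZVP//B3LYP-D3(BJ)/def2-SVP in the gas phase was 16.4 kcal/mol too high.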